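In `C[C:9]1=[CH:4][C@H:1]2[C:3](=O)[O:11][C@:7]1(C(F)(F)F)[CH:6]=[CH:10]2>>O=[C:3]=[O:11].C[c:9]1[c:7](C(F)(F)F)[cH:6][cH:10][cH:1][cH:4]1`, the bonds that have to be broken are C1-C3 and C7-O11, and no bond has to be made between atoms that are still unconnected: every other change is a change of bond order between atoms already joined. As drawn, from left to right, this step is a retro-Diels-Alder loss of carbon dioxide from the bicyclic adduct of a 2-pyrone and an alkyne.

The reactant `C[C:9]1=[CH:4][C@@H:1]2[CH:10]=[CH:6][C@@:7]1(C(F)(F)F)[O:11][C:3]2=O` is a bicycle with two bridgehead atoms, C1 and C7, linked by three bridges of two atoms each. One bridge consists of C4 and C9, joined by the drawn double bond C4-C9. Another consists of C10 and C6, joined by the drawn double bond C10-C6. The remaining bridge is an ester link: the carbonyl carbon C3 is bound to C1, and the ring oxygen O11 is bound to C3 and C7. Any two bridges close a six-membered ring with the bridgeheads, and the all-carbon ring runs through C1, C4, C9, C7, C6 and C10. Bridgehead C1 bears one hydrogen, and bridgehead C7 bears the trifluoromethyl group and no hydrogen. The methyl group stands on C9, the neighbour of C7, while C4, C6 and C10 bear one hydrogen each. Both bridgeheads are stereocentres as drawn.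

The two bonds to be broken are those that tie the ester bridge to the bridgeheads. Within that bridge, O11-C3 rises to a double bond. In the all-carbon ring, the drawn single bonds C1-C10, C1-C4, C6-C7 and C7-C9 gain double-bond character, and the drawn double bonds C10-C6 and C4-C9 give up part of theirs. New in the products are the second double bond to oxygen on C3 of `O=C=O` and the benzene ring of `C[c:9]1[cH:4][cH:1][cH:10][cH:6][c:7]1C(F)(F)F`, where the methyl group on C9 and the trifluoromethyl group on C7 stand on adjacent ring carbons and the other four ring carbons bear one hydrogen each.

Both barriers count from the reactant at its lowest located minimum, at B3LYP-D3(BJ)/def2-SVP, with geometries and harmonic frequencies of that level, as an ideal gas at 298.15 K and 1 atm; in this class one molecule passes through the saddle point. The Gibbs free energy of activation is the electronic barrier plus the changes in zero-point energy and thermal enthalpy, plus the entropy term, which is minus the temperature times the change in entropy. A correction of -1.9 kcal/mol leads from 16.1 kcal/mol in electronic energy to 14.2 kcal/mol in free energy. By itself the entropy term is -0.5 kcal/mol: on one molecule's way to the saddle point, translation and nearly all rotation stay as they were. Four in five of 163 counted reactions of the class show a correction from -2.2 kcal/mol to -1.5 kcal/mol, median -1.9 kcal/mol; here it lies inside that range. Taking 1.9 kcal/mol off the electronic barrier of each of these reactions gave the one in free energy to within 0.4 kcal/mol in at least four cases in five: the margin to keep. Here: 14.2 kcal/mol with the median correction, 14.2 kcal/mol by the calculation: 0.0 kcal/mol apart, inside the margin.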